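`C[C:9]#[N+:5][O-:2].CCO[C:6]#[CH:4]>>CCO[c:6]1[o:2][n:5][c:9](C)[cH:4]1`

`C[C:9]#[N+:5][O-:2].COB(OC)[C:6]#[CH:4]>>COB(OC)[c:6]1[o:2][n:5][c:9](C)[cH:4]1`

As drawn, from left to right, either reaction is a 1,3-dipolar cycloaddition of a nitrile oxide to an alkyne.

Same in the ethoxy member and the dimethoxyboryl member: the nitrile oxide, acetonitrile oxide. A methyl group sits on C9, C9 is triple-bonded to N5, and N5 is bonded to O2, with the formal positive charge on N5 and the formal negative charge on O2. The alkyne is terminal in both: C4 carries one hydrogen and is triple-bonded to C6.

Two bonds form in each reaction, C9-C4 and O2-C6, and no bond breaks as drawn. C9-N5 and C4-C6 are drawn triple on the left and stand as ring bonds on the right; N5-O2 stays on as a ring bond.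

The one changed group is on C6. In the ethoxy member it is joined to C6 through its oxygen. In the dimethoxyboryl member it is joined to C6 through boron, which carries two methoxy groups. Either way, the group sits directly on a reacting atom, C6, one end of the new O2-C6 bond.

Each product is an isoxazole, a five-membered ring running O2, N5, C9, C4, C6. It has the methyl group on C9, hydrogen on C4 and the varied group on C6.

All barriers here are electronic energies from one level, B3LYP-D3(BJ)/def2-SVP; the energies in both media rest on the geometries optimised in the gas phase; two barriers that lie 1.0 kcal/mol or less apart count as too close to call; either member's barrier starts from the separated molecules.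

In the gas phase one finds a barrier of 8.3 kcal/mol for the ethoxy member and of 6.5 kcal/mol for the dimethoxyboryl member; the dimethoxyboryl member's is the lower by 1.8 kcal/mol.

In a conductor-like polarizable continuum model of toluene the calculation gives 9.8 kcal/mol for the ethoxy member and 7.4 kcal/mol for the dimethoxyboryl member; the gap is 2.4 kcal/mol, and the lower barrier is the dimethoxyboryl member's.

Between the gas phase and the conductor-like model of toluene the two barriers move by +1.5 kcal/mol (the ethoxy member) and +0.9 kcal/mol (the dimethoxyboryl member); taken as the dimethoxyboryl member's barrier less the ethoxy member's, the gap is -1.8 kcal/mol in the gas phase and -2.4 kcal/mol in the conductor-like model of toluene, a move of 0.6 kcal/mol.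

Over 342 counted pairs, made of 234 reactions of this class, a gap moves by 0.2 kcal/mol in the median where a barrier moves by 1.1 kcal/mol (sizes alone), and by 0.5 kcal/mol or less in eight pairs of ten; of the 180 pairs with a called gap in the gas phase the order is the same in the conductor-like model of toluene for 162, the other way round for none and too close to call for 18; this pair is one of those counted.

Should a further pair of this class come up, the gap in the gas phase stands for the gap in the conductor-like model of toluene, give or take 0.5 kcal/mol in eight cases of ten; the barriers themselves move at least twice as far: 1.1 kcal/mol in the median against 0.2 kcal/mol; these numbers are on the change of medium alone, not on how true the continuum model is.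

This pair's gap moves by 0.6 kcal/mol, beyond the allowance of 0.5 kcal/mol; the order of the two holds, with the dimethoxyboryl member the lower in the gas phase as in the conductor-like model of toluene.

How often such an estimate holds was counted on some computed cases of the class; for further cases it may hold less often.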